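Notes to self on this diazo addition. Start with what sits where. The diazo compound is `CC[C:8](C)=[N+:3]=[N-:6]`: C8 carries one ethyl group and one methyl group and no hydrogen, N3 is the middle nitrogen with the formal plus charge, and N6 is the end nitrogen with the formal minus charge and nothing else on it. The alkyne is `CC(=O)OCC[C:9]#[CH:1]`: C1 is the terminal carbon and bears the alkyne hydrogen, while C9 carries a chain of two methylene groups that ends at the oxygen of an acetate ester.

Two ends on one side, two alkyne carbons on the other, and two ways to pair them. In the substituted carbon at carbon path, C8 bonds to C9 and N6 bonds to C1: `CC[C:8](C)=[N+:3]=[N-:6].CC(=O)OCC[C:9]#[CH:1]>>CC[C@:8]1(C)[N:3]=[N:6][CH:1]=[C:9]1CCOC(C)=O`. In the substituted carbon at nitrogen path the pairing is crossed, C8 to C1 and N6 to C9: `CC[C:8](C)=[N+:3]=[N-:6].CC(=O)OCC[C:9]#[CH:1]>>CC[C@@:8]1(C)[N:3]=[N:6][C:9](CCOC(C)=O)=[CH:1]1`. Either way two bonds form and a five-membered ring closes, made of C8, N3, N6 and the two former alkyne carbons. As drawn, C8-N3 drops to a single bond and C1-C9 drops from a triple to a double bond on both paths. C8 ends up with ethyl, methyl, N3 and a ring carbon around it. The products differ in where the tether-bearing carbon lands: next to C8 in one, next to N6 in the other.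

Before any number, here is how a forecaster reasoned from the structures alone. The forecaster reasoned that the two alkyl groups on C8 would raise the highest occupied orbital of the diazo compound and concentrate it on that carbon. The forecaster argued that N6 would be the less nucleophilic end. The forecaster assumed that the diazo compound would act as the donor toward an essentially unactivated alkyne. The forecaster inferred that C1 would be the alkyne end that best accepts electron density, and that it would also be the most exposed end. The forecaster reasoned that C8 would form its dominant new bond to C1. The forecaster argued that C8 approaching C9 would push two substituted atoms together, and that the small N6 would take C9 in the crossed pairing. The forecaster judged that the electronic matching and the avoidance of that contact would point the same way and add up. The forecaster expected that the substituted carbon at nitrogen path would have the lower barrier, and it expected a clear gap between the two.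

What follows is electronic energy at ωB97M-V/def2-TZVP on geometries from B3LYP-D3(BJ)/def2-SVP in the gas phase, with each barrier counted from the separated molecules, wherever nothing else is named. On the two barriers, the blind forecast that the substituted carbon at nitrogen path would have the lower barrier holds: the barrier in electronic energy above the separated molecules at ωB97M-V/def2-TZVP//B3LYP-D3(BJ)/def2-SVP in the gas phase on the substituted carbon at nitrogen path, 9.7 kcal/mol, is lower than that on the substituted carbon at carbon path, 11.3 kcal/mol. The blind forecast of 3.0 kcal/mol for the gap by which the substituted carbon at nitrogen path would lie below the other, both barriers taken in electronic energy above the separated molecules at ωB97M-V/def2-TZVP//B3LYP-D3(BJ)/def2-SVP in the gas phase, came out 1.4 kcal/mol too large, which counts as a hit.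

Now into the two transition states, where the reacting atoms form a ring of five atoms on each path. By bond order is meant the Wiberg bond order in the IAO basis, at B3LYP-D3(BJ)/def2-SVP. On the substituted carbon at carbon path the new bonds are C8-C9 and N6-C1. C8-C9 has covered 27% of the way to its product bond order at the transition state of the substituted carbon at carbon path, and N6-C1 has covered 24% of the way to its product bond order. On average the two forming bonds stand at 26% of their change in bond order, with a synchronicity of 0.92 at the transition state of the substituted carbon at carbon path.

Turn to the crossed pairing, where the new bonds are C8-C1 and N6-C9. C8-C1 has covered 29% of the way to its product bond order at the transition state of the substituted carbon at nitrogen path, and N6-C9 has covered 21% of the way to its product bond order. On average the two forming bonds stand at 25% of their change in bond order, with a synchronicity of 0.84 at the transition state of the substituted carbon at nitrogen path.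

Back to the barriers. The barrier in electronic energy above the separated molecules at ωB97M-V/def2-TZVP//B3LYP-D3(BJ)/def2-SVP in the gas phase of the substituted carbon at nitrogen path lies 1.6 kcal/mol below that of the substituted carbon at carbon path, and the substituted carbon at nitrogen path is favoured over the substituted carbon at carbon path, of the paths computed.

What sets the two saddle points apart? Take the forming bonds as a pair. The mean share of their change in bond order that the two forming bonds have made at the transition state of the substituted carbon at carbon path, 26%, and that at the transition state of the substituted carbon at nitrogen path, 25%, are about the same. On the balance between the two forming bonds, the synchronicity at the transition state of the substituted carbon at carbon path, 0.92, is larger than that at the transition state of the substituted carbon at nitrogen path, 0.84. For position along the path, the transition state is early in both paths. As for the two products, the reaction energy in electronic energy between the separate, relaxed molecules of the two sides at ωB97M-V/def2-TZVP//B3LYP-D3(BJ)/def2-SVP in the gas phase on the substituted carbon at carbon path, -61.1 kcal/mol, and that on the substituted carbon at nitrogen path, -61.6 kcal/mol, are about the same. One last comparison of barriers: the barrier in electronic energy above the separated molecules at B3LYP-D3(BJ)/def2-SVP in the gas phase on the substituted carbon at nitrogen path, 5.3 kcal/mol, is lower than that on the substituted carbon at carbon path, 7.5 kcal/mol.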